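Which bonds have to be made and broken, and between which named atoms, to get from one side to the other of `[H]/N=C1\C[C:5](C)(N)[C:8]1(C)[OH:3]>>[H]/N=C(\C[CH:5](C)N)[C:8](C)=[O:3]`?

What changes in this step is this: a carbon-hydrogen bond forms, a carbon-carbon bond breaks, a hydrogen-oxygen bond breaks and a carbon-oxygen single bond becomes a double bond; the class of this step holds steps that start from one molecule, taken from two public data sets and computed anew, that share one pattern of such changes with it. The sorting looks at the changing bonds and at which of them share an atom, at nothing beyond in the molecule; the members hold up to 10 non-hydrogen atoms.

Start with the bonds by their labels: C5-H3 forms, O3-H3 breaks, C5-C8 breaks, and C8-O3 rises to a double bond. Now look at where those atoms sit. The reactant `[H]/N=C1\C[C:5](C)(N)[C:8]1(C)[OH:3]` is a four-membered carbon ring. Its ring atoms are C5, C8, a methylene carbon and a carbon that carries an imine group outside the ring. C5 and C8 are neighbours in that ring, and each has four carbon or heteroatom neighbours. C5 bears a methyl group and an amino group and is bonded to the methylene carbon. C8 bears a methyl group and the hydroxyl oxygen O3 and is bonded to the imine carbon. O3 carries H3. At the saddle point, H3, O3, C8 and C5 form a ring of four atoms. The product `[H]/N=C(\C[CH:5](C)N)[C:8](C)=[O:3]` is an open chain. What is new in it is a ketone at C8, next to the imine carbon, and the former H3 on C5.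

In this class one molecule passes through the saddle point; level, geometries and harmonic frequencies: B3LYP-D3(BJ)/def2-SVP, gas phase; both barriers count from the minimum at the reactant end of the path. At absolute zero the vibrations still hold energy, the zero-point energy; its change up to the saddle point corrects the electronic barrier. This step's barrier is 73.4 kcal/mol in electronic energy and 68.8 kcal/mol with zero-point energy: a correction of -4.6 kcal/mol. In the 191 steps counted for this class the median correction is -4.9 kcal/mol, four in five from -5.7 kcal/mol to -3.9 kcal/mol; this step's correction lies inside that range. A margin of 1.0 kcal/mol around the electronic barrier less 4.9 kcal/mol took in at least four in five of these steps: keep it for a further step. Checked on this step itself: 68.5 kcal/mol from the rule, 68.8 kcal/mol from the calculation, a distance of 0.3 kcal/mol, inside the margin.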